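In `CC(C)(C)c1cccc([CH:8]=[O+:9][BH3-:7])c1>>CC(C)(C)c1cccc([CH2:8][O:9][BH2:7])c1`, the carbon C8 on the left carries one hydrogen of its own, sits directly on a benzene ring and is double-bonded to the oxygen O9. O9 in turn carries the boron B7, which holds three hydrogens, H7 among them. The starting molecule is an aromatic aldehyde with a borane tied to its oxygen, and as drawn O9 bears a formal positive charge and B7 a formal negative one. A tert-butyl group stands on the ring, with one ring carbon between the carbon that bears it and the carbon that bears C8. The other four ring carbons carry hydrogen. In this step H7 moves from boron to carbon: the B7-H7 bond breaks and the H7-C8 bond forms. C8-O9 drops to a single bond. The new molecule is a neutral benzylic oxyborane, in which C8 now bears two hydrogens, B7 bears two hydrogens, and the formal charges are gone. Of this reaction's class 33 reactions are computed by us and summarised on a card (the numbers of one class's reactions, counted together); each is, as drawn, a hydride shift from boron to carbon in the Lewis adduct of a borane and a carbonyl compound; without exception they start from the adduct of an aldehyde whose formyl group stands on a saturated carbon or an aromatic ring, or a ketone, and borane or dimethylborane, and have their barrier counted from that adduct, not from the free reactants. Energies are electronic energies at ωB97M-V/def2-TZVP//B3LYP-D3(BJ)/def2-SVP in the gas phase; a barrier counts from the minimum at the reactant end of the path. The card's barriers have a median of 13.2 kcal/mol; eight of ten lie between 10.3 kcal/mol and 14.2 kcal/mol. The card checks itself: one member is left out and estimated by the median of the rest, and so each in turn; the mean miss is 1.3 kcal/mol, and for 82% of the members the estimate comes within two kcal/mol. Estimated from the other members alone, this reaction's barrier is 13.0 kcal/mol. This reaction's own calculation finds a barrier of 14.0 kcal/mol. Against the card's middle eight tenths this barrier lies inside the span. The estimate is 1.0 kcal/mol too low; this miss is smaller than the card's mean error, 1.3 kcal/mol. At the saddle point, H7-C8: between 1.92 Å and 2.11 Å in eight of ten of the card's reactions, 1.99 Å by the card's estimate, 1.97 Å in the calculation; B7-H7: between 1.24 Å and 1.26 Å in eight of ten of the card's reactions, 1.25 Å by the card's estimate, 1.26 Å in the calculation.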